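The question is which bonds are made and which bonds change in `CS(=O)(=O)[N:4]=[N+:6]=[N-:2].Brc1ccc(C[C:7]#[CH:1])cc1>>CS(=O)(=O)[n:4]1[n:6][n:2][c:7](Cc2ccc(Br)cc2)[cH:1]1`, and how high the barrier of this step is. The step drawn here, read from left to right, is a 1,3-dipolar cycloaddition of an azide to an alkyne.

Two bonds have to be made, N4-C1 and N2-C7, and none has to be broken outright. Three further bonds, N4-N6, N6-N2 and C1-C7, remain as links between the same atoms and end up inside the new ring. The azide is methanesulfonyl azide, an unbranched chain of three nitrogen atoms. N4 is bonded to the sulfur of the methanesulfonyl group, N6 is the central nitrogen with the formal positive charge, and N2 is the terminal nitrogen with the formal negative charge. N6-N2 is drawn as a double bond. The sulfur also carries two oxygen atoms and a methyl group. The alkyne is a terminal one: C1 carries a hydrogen atom and is joined by the triple bond C1-C7 to C7, which carries a methylene group. That methylene group links the alkyne to a benzene ring with a bromine atom para to it. The two ends pair up as drawn: N4, the nitrogen bearing the sulfonyl group, bonds to the terminal carbon C1, and the terminal nitrogen N2 bonds to the internal carbon C7.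

What is new in the product is a five-membered triazole ring, closed by N4-C1 and N2-C7. In it N4 bears the methanesulfonyl group, C1 its hydrogen atom and C7 the bromobenzyl group, while N6 and N2 bear no substituent.

Gas phase, electronic energies, barriers from the separated molecules; the geometries come from B3LYP-D3(BJ)/def2-SVP. This step's barrier is 14.4 kcal/mol at B3LYP-D3(BJ)/def2-SVP and 17.8 kcal/mol at B3LYP-D3(BJ)/def2-TZVP: it moves by +3.4 kcal/mol. Among the 125 steps of its class computed alike the median move is +3.6 kcal/mol; between +3.0 kcal/mol and +4.8 kcal/mol lie eight of ten: this step lies inside that span. What to allow for on a next step of this class computed alike: 1.2 kcal/mol around the barrier at B3LYP-D3(BJ)/def2-SVP with the class's median added, as in eight of ten or more of these steps. On this step itself 14.4 kcal/mol with the median added gives 18.0 kcal/mol, 0.2 kcal/mol from the 17.8 kcal/mol at B3LYP-D3(BJ)/def2-TZVP: within that allowance.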